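`CC/[C:1](C)=[S+:4]/[O-:5].c1coc([C:6]#[CH:7])n1>>CC[C@:1]1(C)[S:4][O:5][C:6](c2ncco2)=[CH:7]1`

`CC/[C:1](C)=[S+:4]/[O-:5].FC(F)(F)[C:6]#[CH:7]>>CC[C@@:1]1(C)[S:4][O:5][C:6](C(F)(F)F)=[CH:7]1`

Taken from left to right as drawn, the one reaction is a 1,3-dipolar cycloaddition of a sulfine (a thiocarbonyl oxide) to an alkyne and so is the other.

Both reactions start from the same left-hand partner, a sulfine in which C1 carries a methyl and an ethyl group and is double-bonded to S4, which is bonded to O5; S4 bears a positive and O5 a negative formal charge. The second left-hand partner in each reaction is a terminal alkyne with a triple bond between C6 and C7. The right-hand side of each reaction is one neutral five-membered ring, running through C1, S4, O5, C6 and C7 and closing back to C1. Two bonds in this ring are new: C1-C7 and O5-C6. The C1-S4 double bond drops to a single bond, C7-C6 goes from a triple to a double bond, and the formal charges on S4 and O5 are gone. The one group that is changed stands on C6: the oxazol-2-yl member has an oxazol-2-yl ring there, joined through the carbon between its oxygen and nitrogen, and the trifluoromethyl member has a trifluoromethyl group. On the left-hand side, this group sits directly on the alkyne carbon C6; on the right-hand side, it sits on the same atom, now the ring carbon bonded to O5 and double-bonded to C7.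

Which member has the lower, that is the more negative, reaction energy is said only for differences above 1.0 kcal/mol; both reaction energies are defined alike: the difference between the separate, relaxed molecules of the two sides, with the left-hand side subtracted; the reaction energies compared come from the single level B3LYP-D3(BJ)/def2-SVP, for the gas phase; the structures of reactants and products were optimised once, at B3LYP-D3(BJ)/def2-SVP, and their harmonic frequencies come from that level too; zero-point correction means adding, for each molecule, the energy that its harmonic vibrations keep at absolute zero.

In electronic energy the oxazol-2-yl member shows a reaction energy of -62.0 kcal/mol, the trifluoromethyl member one of -64.6 kcal/mol: the trifluoromethyl member is lower in reaction energy by 2.6 kcal/mol.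

The oxazol-2-yl member's reaction energy in the zero-point-corrected energy amounts to -58.1 kcal/mol, the trifluoromethyl member's to -60.5 kcal/mol; the trifluoromethyl member's reaction energy is the lower of the two, by 2.4 kcal/mol.

Subtracting the oxazol-2-yl member's reaction energy from the trifluoromethyl member's gives the energy of a formal exchange: the trifluoromethyl member's reaction forwards, the oxazol-2-yl member's backwards.

Between electronic energy and the zero-point-corrected energy the shifts in reaction energy are +3.9 kcal/mol for the oxazol-2-yl member, +4.1 kcal/mol for the trifluoromethyl member; the difference between the two changes by 0.2 kcal/mol, from -2.6 kcal/mol to -2.4 kcal/mol.

For this class the count runs over 566 pairs, which draw on 461 reactions: 0.2 kcal/mol is the median size of a difference's change, 4.3 kcal/mol that of a reaction energy's shift; in eight pairs out of ten the change is 0.3 kcal/mol or less; for the 435 pairs that can be ranked in electronic energy, the ranking in the zero-point-corrected energy is the same in 422, reversed in none and too close to call in 13; this pair is part of that count.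

For a pair of the class that was not counted, carry the difference in electronic energy over unchanged; eight times out of ten the difference in the zero-point-corrected energy lies within 0.3 kcal/mol of that; in 422 of the 435 ranked pairs the lower member stays the same; the 0.2 kcal/mol of a difference compares with 4.3 kcal/mol for a reaction energy on its own: at least double; the 0.3 kcal/mol reflects how the differences scatter, not how accurate the harmonic treatment is.

Carried over unchanged, this pair's difference would be off by 0.2 kcal/mol, within the 0.3 kcal/mol allowed; the ranking is the same both times: the trifluoromethyl member lies lower in electronic energy and in the zero-point-corrected energy.

How often such an estimate holds was counted on some computed cases of the class; for further cases it may hold less often.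

Oxidised sulfur needs a larger basis than def2-SVP. On the same geometries the more reliable ωB97M-V/def2-TZVP gives electronic reaction energies of -51.2 kcal/mol for the oxazol-2-yl member and -53.2 kcal/mol for the trifluoromethyl member.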